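`O=c1o[cH:1][cH:7][cH:2][cH:3]1.CC(=O)N(C)[C:4](C)=[CH2:6]`

The drawing puts a carbonyl carbon next to C3 and the ring oxygen next to C1, while C4 on the other partner carries a nitrogen and a methyl group: `O=c1o[cH:1][cH:7][cH:2][cH:3]1.CC(=O)N(C)[C:4](C)=[CH2:6]>>CC(=O)N(C)[C@:4]1(C)[C@@H:3]2C(=O)O[C@@H:1]([CH:7]=[CH:2]2)[CH2:6]1`. The step drawn here, read from left to right, is a Diels-Alder reaction of a 2-pyrone with an alkene. The pyrone is a six-membered ring of five carbons and one oxygen. Going round it, the ring oxygen is bonded to C1, C1 to C7, C7 to C2, C2 to C3, and C3 to the carbonyl carbon, which closes back onto the ring oxygen. C1, C7, C2 and C3 each bear one hydrogen, and the ring's ester link supplies the neighbours of the two reacting ends: the oxygen at C1 and the carbonyl at C3. The alkene has its double bond between C4 and C6. C6 is a methylene end with two hydrogens. C4 holds a methyl group and a nitrogen, and that nitrogen carries a methyl group of its own and an acetyl group. Two bonds form: C3-C4 and C1-C6. The carbon with the nitrogen joins the pyrone carbon beside the carbonyl, and the methylene end joins the pyrone carbon beside the ring oxygen. C4-C6 drops to a single bond. In the pyrone ring, C7-C1 and C3-C2 drop to single bonds, and C2-C7 rises to a double bond. The product is a bridged bicycle: a new six-membered carbon ring runs through C1, C7, C2, C3, C4 and C6, and the ester link remains as a bridge from C3 to C1. C4 now bears four carbon or nitrogen neighbours and no hydrogen. Electronic energies in the gas phase, barriers from the separated molecules; both levels on geometries from B3LYP-D3(BJ)/def2-SVP. Between B3LYP/def2-SVP and B3LYP-D3(BJ)/def2-SVP this step's barrier moves by -12.5 kcal/mol: from 23.8 kcal/mol to 11.3 kcal/mol. That move has a median of -12.5 kcal/mol in its class (31 steps computed alike) and runs from -13.8 kcal/mol to -11.2 kcal/mol in eight of ten: this step lies inside that span. For a next step of this class computed alike: add the class's median to the barrier at B3LYP/def2-SVP and allow for 1.3 kcal/mol: so near the sum came to the barrier at B3LYP-D3(BJ)/def2-SVP in eight of ten or more of these steps. Tried on this step: 11.3 kcal/mol expected, 11.3 kcal/mol found at B3LYP-D3(BJ)/def2-SVP: off by 0.0 kcal/mol, inside the allowance.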